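`c1cc([C:8]2=[CH:4][CH2:9][CH2:3]2)co1`

What happens to the bonds C3-C9, C3-C8, C4-C9 and C8-C4 in the step `c1cc([C:8]2=[CH:4][CH2:9][CH2:3]2)co1>>c1cc([C:8]([CH:4]=[CH2:9])=[CH2:3])co1`, and what barrier does this step have?

As drawn, from left to right, this step is an electrocyclic ring opening of a cyclobutene.

The reactant is a cyclobutene with a furan ring as its one substituent. Its four-membered ring runs from C8 to C4, on to C9, on to C3 and back to C8. The one double bond of that ring is C8-C4. C8 bears the furan ring and no hydrogen; the furan is joined to it through a ring carbon one atom removed from the ring oxygen. C4, the other alkene carbon, bears one hydrogen. C9 and C3 are the two saturated carbons of the ring, each a methylene group with two hydrogens. The single bond between them, C3-C9, shares no atom with C8-C4.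

One bond breaks, and no bond forms between atoms that were apart in the reactant. C3-C9 breaks. C3-C8 rises to a double bond. C4-C9 rises to a double bond. C8-C4 drops to a single bond. No bond to hydrogen changes, and the furan ring stands outside the change, with its five ring atoms bonded alike on both sides of the arrow. Reactant and product are isomers.

The product is an open-chain conjugated diene, the four carbons now linked in the order C3, C8, C4, C9. C3 and C9 are its two methylene ends, C4 still bears its hydrogen, and C8 still bears the furan ring.

Barriers from the reactant at its lowest located minimum, in electronic energy, in the gas phase, on geometries optimised at B3LYP-D3(BJ)/def2-SVP.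

This step's barrier is 36.8 kcal/mol at B3LYP/def2-SVP and 36.1 kcal/mol at B3LYP-D3(BJ)/def2-SVP: it moves by -0.7 kcal/mol.

Eight of ten of the 208 steps of its class computed alike show a move between -1.0 kcal/mol and +0.1 kcal/mol, with a median of -0.7 kcal/mol: this step lies inside that span.

In eight of ten or more of these steps the class's median, added to the barrier at B3LYP/def2-SVP, gave the barrier at B3LYP-D3(BJ)/def2-SVP to within 0.8 kcal/mol: on a next step of the class computed alike allow for that much.

On this step itself 36.8 kcal/mol with the median added gives 36.1 kcal/mol, 0.0 kcal/mol from the 36.1 kcal/mol at B3LYP-D3(BJ)/def2-SVP: within that allowance.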